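What can be trusted before any number? Only the drawn structures: `[C@@H]1(O[C@H]([C@@H]([C@@H](O)[C@@H]1O)O)Oc1c(C=O)[c:3]c(OC[CH:9]=[CH2:5])cc1)COC(=O)c1ccccc1>>C(c1[c:3]2c(ccc1O[C@@H]1O[C@H](COC(c3ccccc3)=O)[C@H]([C@@H]([C@H]1O)O)O)OC[CH:9][CH2:5]2)=O`. In the reactant C3 is a ring carbon bearing the radical, and it stands between the ring carbon with the formyl group and the ring carbon with the allyloxy group. C5 is the terminal methylene carbon of the allyl group, and C9 is its neighbour. The reaction is a six-membered ring closure by an aryl radical on an allyl group. Which bonds change? C5-C3 forms, and C5-C9 turns into a single bond. The product carries its radical on C9, inside the new ring.

What should one expect from these structures? The forecaster reasoned that an aryl radical should add readily to a terminal alkene. It expected an early transition state with a long forming bond, since trading a pi bond for a carbon-carbon single bond should release much energy. The forecaster assumed that the tether would add a cost, since the vinyl group would have to fold over the radical orbital. It judged that cost to be slight.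

How long are the two bonds, then? The allyl double bond shows a C5-C9 length of 1.32 Å in the path's first minimum. The calculation gives C5-C3 at 2.33 Å in the transition state and C5-C9 measuring 1.35 Å at the saddle point. The guess of 2.30 Å for C5-C3 was 0.03 Å too short.

How high is the climb? The measure is gas-phase electronic energy, from the minimum at the start of the path. OrbMol v2 (a neural network potential) produced both energies and geometries. The computation finds a 5.1 kcal/mol barrier. The blind guess of 8.0 kcal/mol for the barrier was 2.9 kcal/mol too high. The path began from a single initial conformer.

And what of the product? Its computed structure shows a C5-C3 separation of 1.52 Å in the path's last minimum and C5-C9 measuring 1.48 Å at the path's product end. For the energy of the whole step, the computation finds a reaction energy that comes to -36.7 kcal/mol from the first minimum to the last. The potential was built to copy ωB97M-V with def2-TZVPD.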